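I start at the reactant end of the path, with the two molecules as drawn: `CC[C:7](C)=[N+:9]=[N-:5].CC(C)C[C:8]#[CH:3]>>CC[C@@:7]1(C)[N:9]=[N:5][CH:3]=[C:8]1CC(C)C`. The step drawn here, read from left to right, is a 1,3-dipolar cycloaddition of a diazo compound to an alkyne.

I read the left side. C7 carries a methyl group and an ethyl group, and it is double-bonded to N9. N9 bears the positive charge and is double-bonded to the terminal N5, which bears the negative charge. That chain is three atoms long. In the other molecule, C3 is the terminal alkyne carbon and carries one hydrogen. C8 is the inner alkyne carbon and carries the isobutyl group. No bond joins the two molecules yet.

Now the right side. Two new bonds form: C7-C8 and N5-C3. C7, N9, N5, C3 and C8 make a ring of five atoms in the drawn product. C7 now carries four single bonds: to the methyl group, the ethyl group, N9 and C8. C7-N9 is drawn double on the left and single on the right. C8-C3 is drawn triple on the left and double on the right. N9-N5 is drawn double on both sides, and the formal charges on N9 and N5 are gone. C8 keeps its isobutyl group, and C3 keeps its hydrogen.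

That is all the drawing gives me. The rest has to come from the path, and I follow it now. I fix my terms: unless something else is named, an energy here is an electronic energy at B3LYP-D3(BJ)/def2-SVP in the gas phase and a barrier is counted from the complex of the two partners. By bond order is meant the Wiberg bond order in the IAO basis, by charge the IAO charge.

How far apart are C7 and C8, and N5 and C3, at the opening of the stretch in which the bonds change? 1% into the stretch of the path in which the bonds change, the electronic energy at B3LYP-D3(BJ)/def2-SVP in the gas phase stands at 8.9 kcal/mol above the complex of the two partners; C7-C8 is 2.67 Å long (bond order 0.06), N5-C3 is 2.59 Å long (0.06).

Now the saddle point, with C7, C8, N5 and C3 as the atoms to watch. Where does the transition state lie? The transition state comes at 32% of the stretch of the path in which the bonds change. At the transition state, the reacting atoms form a ring of five atoms. How far have the bond changes come there? Judged by how far the bond changes have come at the transition state, 26% on average (under 40% early, over 60% late), the transition state is early; the per cent of the stretch says where it lies on the way, which is another measure.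

How high is the barrier? The climb comes out as a barrier that comes to 15.6 kcal/mol above the complex of the two partners, in electronic energy at B3LYP-D3(BJ)/def2-SVP in the gas phase. Right beside it stands a barrier that comes to 17.3 kcal/mol above the complex of the two partners, in electronic energy at ωB97M-V/def2-TZVP//B3LYP-D3(BJ)/def2-SVP in the gas phase. The path has a single stage.

What lengths and bond orders do C7-C8 and N5-C3 reach past the barrier? 99% into the stretch of the path in which the bonds change, the electronic energy at B3LYP-D3(BJ)/def2-SVP in the gas phase stands at 40.0 kcal/mol below the complex of the two partners; C7-C8 is 1.59 Å long (bond order 0.95), N5-C3 is 1.54 Å long (1.02). The path goes on beyond the point at 99% of that stretch: the energy there is still 11.0 kcal/mol above the minimum at the product end of the path. The calculation gives a -51.0 kcal/mol reaction energy between the minima at the two ends of the path, in electronic energy at B3LYP-D3(BJ)/def2-SVP in the gas phase.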